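`[H]/N=C/[N+:6](N)([O-:7])[CH:5]=C`

Two bonds decide this step: C5-O7 forms, and N6-C5 breaks. I write the reactant down, `[H]/N=C/[N+:6](N)([O-:7])[CH:5]=C`. N6 carries the formal positive charge and four substituents: the carbon of the imine arm, an amino group, the oxide oxygen O7 and the vinyl carbon C5. O7 carries the formal negative charge and is bonded to N6 alone. Now the product, `[H]/N=C/[N:6](N)[O:7][CH:5]=C`. C5 sits on O7 there, and both formal charges are gone. N6 keeps the imine arm, the amino group and O7. The vinyl group has moved from nitrogen to the neighbouring oxygen.

What does the saddle point look like? C5 leaves N6 and reaches O7, while N6 and O7 stay bonded throughout. At the saddle point the reacting atoms C5, N6 and O7 form a ring of three atoms. I commit to that and move on.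

The geometries come next. The saddle point and the minima on both sides were optimised at B3LYP-D3(BJ)/def2-SVP in the gas phase. Every other level is a single point on those structures.

Now my questions. How high is the climb? By how much does the number move when I change the level? What separates the two minima in energy? Before any energy I fix the convention: energies are given in electronic energy at B3LYP-D3(BJ)/def2-SVP in the gas phase, unless something else is named, and a barrier is counted from the minimum at the reactant end of the path.

Shifts come before absolute values. I stay with the same basis set to begin with, and set against B3LYP-D3(BJ)/def2-SVP, B3LYP/def2-SVP//B3LYP-D3(BJ)/def2-SVP moves the barrier, counted from the minimum at the reactant end of the path, by 0.7 kcal/mol, which counts as about the same, both in electronic energy in the gas phase. Then I change level again, and set against B3LYP-D3(BJ)/def2-SVP, M06-2X/def2-TZVP//B3LYP-D3(BJ)/def2-SVP moves the barrier, counted from the minimum at the reactant end of the path, by 0.5 kcal/mol, which counts as about the same, both in electronic energy in the gas phase.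

Now the barriers themselves, in the same order of levels. For the migration of C5 I note that keeping the structures of the saddle point and of the minima on both sides as B3LYP-D3(BJ)/def2-SVP gave them, the barrier in electronic energy above the minimum at the reactant end of the path in the gas phase is 32.4 kcal/mol at B3LYP-D3(BJ)/def2-SVP, 31.7 kcal/mol at B3LYP/def2-SVP and 32.9 kcal/mol at M06-2X/def2-TZVP.

The reaction energies get their own paragraph. At the geometry's own level the step comes with a reaction energy of -26.1 kcal/mol in electronic energy between the minima at the two ends of the path at B3LYP-D3(BJ)/def2-SVP in the gas phase. The next level in my order yields a reaction energy of -27.6 kcal/mol in electronic energy between the minima at the two ends of the path at B3LYP/def2-SVP//B3LYP-D3(BJ)/def2-SVP in the gas phase. The remaining single point closes the list with a reaction energy of -23.3 kcal/mol in electronic energy between the minima at the two ends of the path at M06-2X/def2-TZVP//B3LYP-D3(BJ)/def2-SVP in the gas phase.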